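Question: for the ring cleavage `N[CH:8]1[CH2:3][NH:7][N:9](O)[CH2:4]1>>O/[N:9]=[NH+:7]/[CH2-:3].N[CH:8]=[CH2:4]`, how does the barrier move when the level of theory is changed on geometries that stay as they are?

Answer. Start with the drawn structure of the reactant `N[CH:8]1[CH2:3][NH:7][N:9](O)[CH2:4]1`. It is a saturated ring made of three carbon atoms and two nitrogen atoms. C8 carries an amino group and stands between the two methylene carbons C3 and C4. C3 is bonded to N7, which carries one hydrogen. N7 is bonded to N9, which carries a hydroxyl group, and N9 is bonded to C4. On the product side there are two molecules. One is `O/[N:9]=[NH+:7]/[CH2-:3]`, a chain of three atoms with a formal negative charge on C3, a formal positive charge on N7 and the hydroxyl group still on N9. The other is `N[CH:8]=[CH2:4]`, in which the amino group is still on C8.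

Comparing the two sides gives the bonds that change. C8-C3 breaks and C4-N9 breaks, so the ring falls into a piece of three ring atoms and a piece of two. C8-C4 rises to a double bond, and N9-N7 rises to a double bond. At the saddle point the reacting atoms form a ring of five atoms. The amino and hydroxyl groups keep their places throughout.

The saddle point and the minima on both sides of it were optimised at B3LYP-D3(BJ)/def2-SVP in the gas phase; every other level enters as a single point on those geometries. What is open: how high is the barrier at the geometry's own level, and which way, and by how many units, does each of the three other levels move it?

For the convention, energies are given in electronic energy at B3LYP-D3(BJ)/def2-SVP in the gas phase, unless something else is named, and a barrier is counted from the minimum at the reactant end of the path.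

The shifts come first, taken in the order of the level names. The calculation gives that going from B3LYP-D3(BJ)/def2-SVP to B3LYP/def2-SVP//B3LYP-D3(BJ)/def2-SVP, in electronic energy in the gas phase, moves the barrier, counted from the minimum at the reactant end of the path, by 0.9 kcal/mol, which counts as about the same. For the next level, the calculation gives that going from B3LYP-D3(BJ)/def2-SVP to M06-2X/def2-TZVP//B3LYP-D3(BJ)/def2-SVP, in electronic energy in the gas phase, raises the barrier, counted from the minimum at the reactant end of the path, by 9.3 kcal/mol. For the remaining one, the calculation gives that going from B3LYP-D3(BJ)/def2-SVP to ωB97M-V/def2-TZVP//B3LYP-D3(BJ)/def2-SVP, in electronic energy in the gas phase, raises the barrier, counted from the minimum at the reactant end of the path, by 11.0 kcal/mol.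

Now the barriers themselves, in the same order of levels. The calculation gives that on the geometries optimised at B3LYP-D3(BJ)/def2-SVP, the saddle point's and those of the minima on both sides, the barrier in electronic energy above the minimum at the reactant end of the path in the gas phase comes to 46.4 kcal/mol at B3LYP-D3(BJ)/def2-SVP, 47.3 kcal/mol at B3LYP/def2-SVP, 55.8 kcal/mol at M06-2X/def2-TZVP and 57.4 kcal/mol at ωB97M-V/def2-TZVP.

The reaction energies are a separate matter, counted between the two ends of the path. At the geometry's own level the calculation gives a 26.7 kcal/mol reaction energy in electronic energy between the minima at the two ends of the path at B3LYP-D3(BJ)/def2-SVP in the gas phase. The next level yields a 24.7 kcal/mol reaction energy in electronic energy between the minima at the two ends of the path at B3LYP/def2-SVP//B3LYP-D3(BJ)/def2-SVP in the gas phase. Then the calculation gives a 38.1 kcal/mol reaction energy in electronic energy between the minima at the two ends of the path at M06-2X/def2-TZVP//B3LYP-D3(BJ)/def2-SVP in the gas phase. The remaining level yields a 39.1 kcal/mol reaction energy in electronic energy between the minima at the two ends of the path at ωB97M-V/def2-TZVP//B3LYP-D3(BJ)/def2-SVP in the gas phase.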